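How high is the barrier when this silyl azide closes onto this aryl alkyne, and how close can someone come from the structures alone?

Start with what the forecaster could see, and what it could not. It saw the structures, the bonds that change, the level, the medium and what was asked, and it saw no number of the calculation. The drawing in front of it was this: `C[Si](C)(C)[N:2]=[N+:8]=[N-:1].Fc1cccc([C:4]#[CH:6])c1>>C[Si](C)(C)[n:2]1[n:8][n:1][cH:6][c:4]1-c1cccc(F)c1`. The step drawn here, read from left to right, is a 1,3-dipolar cycloaddition of an azide to an alkyne. Partner A is `C[Si](C)(C)[N:2]=[N+:8]=[N-:1]`, which bears N1, N2 and N8, and partner B is `[CH:6]#[C:4]c1cccc(F)c1`, which bears C4 and C6. Read the drawing atom by atom. N2 carries the trimethylsilyl group, and N1 is the free end of the azide. C4 carries the fluorophenyl ring, and C6 is the terminal carbon with its hydrogen. Two bonds form, N2-C4 and N1-C6, and N8 ends up between N2 and N1. The product, `C[Si](C)(C)n1nncc1-c1cccc(F)c1`, holds a ring of five atoms.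

With only that to go on, the forecaster expected a sluggish reaction. It reasoned that the alkyne was neither strongly electron-poor nor electron-rich. It thought the azide would have to bend from its linear shape, and it thought the alkyne would have to give up triple-bond character. The forecaster reasoned that the silyl group on N2 would raise the barrier somewhat, and that the fluorophenyl ring on C4 would give only weak help. The forecaster inferred a figure for the barrier above the complex of the two partners from these points.

For the lengths, the forecaster mistook N1 for the more nucleophilic end, which in an azide is the substituted nitrogen, here N2. The forecaster judged C6 to be the less encumbered and slightly more electrophilic carbon. The forecaster argued that the silyl group meeting the aryl-bearing carbon would hold N2-C4 back, and that the aryl group would do the same by easing radical or cationic character at C4. N1-C6 should therefore end up the shorter of the two forming bonds at the transition state. Finally, the forecaster reasoned that a strongly exothermic step with a real barrier would put the transition state roughly midway. It concluded that bond formation would be clearly begun and unfinished, and that the transition state would be central.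

Now to the calculation, and to the saddle point. Its optimised structure has an N1-C6 distance of 2.06 Å at the transition state. The forecast of 2.15 Å for N1-C6 is 0.09 Å longer than the calculated value and counts as a hit. Next comes an N2-C4 distance of 2.21 Å. The forecast of 2.30 Å for N2-C4 is 0.09 Å longer than the calculated value and counts as a hit. For comparison, the path ends with an N2-C4 distance of 1.37 Å at the product end of the path and an N1-C6 distance of 1.36 Å.

Now the energies. On this side of the question, the setting, unless another is named: electronic energy, ωB97M-V/def2-TZVP//B3LYP-D3(BJ)/def2-SVP, the gas phase, with a barrier measured from the complex of the two partners. Reaching the saddle point means reshaping both partners, and the two of them also attract each other there. One cost is 22.2 kcal/mol of electronic energy to distort partner A into its transition-state shape at B3LYP-D3(BJ)/def2-SVP in the gas phase. The other cost is 9.5 kcal/mol of electronic energy to distort partner B into its transition-state shape at B3LYP-D3(BJ)/def2-SVP in the gas phase. Against these stands an electronic interaction energy of -17.5 kcal/mol between the two distorted partners at the transition state at B3LYP-D3(BJ)/def2-SVP in the gas phase. Next comes the climb from the complex of the two partners, across five levels. With the saddle point and the minima on both sides kept as optimised at B3LYP-D3(BJ)/def2-SVP, the barrier in electronic energy above the complex of the two partners in the gas phase comes to 23.1 kcal/mol at B3LYP-D3(BJ)/def2-SVP, 25.1 kcal/mol at B3LYP-D3(BJ)/def2-TZVP, 25.6 kcal/mol at M06-2X/6-31G(d), 23.6 kcal/mol at PBE0-D3(BJ)/def2-TZVP and 26.5 kcal/mol at ωB97M-V/def2-TZVP. The blind forecast of 25.0 kcal/mol for the barrier in electronic energy above the complex of the two partners at ωB97M-V/def2-TZVP//B3LYP-D3(BJ)/def2-SVP in the gas phase lies 1.5 kcal/mol under the calculated value and counts as a hit. The path as a whole comes to a reaction energy of -60.2 kcal/mol in electronic energy between the minima at the two ends of the path at ωB97M-V/def2-TZVP//B3LYP-D3(BJ)/def2-SVP in the gas phase.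

How far have the bonds come at the saddle point? Here, the bond orders are of Wiberg's kind, in the IAO basis and the charges are IAO charges, at B3LYP-D3(BJ)/def2-SVP. The two forming bonds carry a bond order of 0.28 for N2-C4 at the transition state and a bond order of 0.37 for N1-C6. The bonds inside the partners carry a bond order of 1.51 for N2-N8, a bond order of 2.06 for N8-N1 and a bond order of 2.46 for C4-C6. N2-C4 stands at 22% of its change in bond order, and N1-C6 stands at 27% of its change in bond order. The two forming bonds have made 25% of their change in bond order on average. The calculation assigns a synchronicity of 0.90 at the transition state. Along the path the bonds change in one stage. The blind forecast that the transition state would be central does not hold: the transition state is early.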